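`C/C(C(=O)N(C)C)=[C:5]1/[CH2:1][C:7](=O)[O:9]1`

C1-C7, O9-C5, C1-C5 and C7-O9 are the bonds at issue in `C/C(C(=O)N(C)C)=[C:5]1/[CH2:1][C:7](=O)[O:9]1>>CC(C(=O)N(C)C)=[C:5]=[CH2:1].O=[C:7]=[O:9]`.

As drawn, from left to right, this step is a loss of carbon dioxide from a 4-alkylidene beta-lactone to an allene.

What is the reactant? The reactant `C/C(C(=O)N(C)C)=[C:5]1/[CH2:1][C:7](=O)[O:9]1` is built on a four-membered ring. Its members, in order, are the methylene carbon C1, the carbonyl carbon C7, the ring oxygen O9 and C5, which is bonded back to C1. C5 carries a double bond out of the ring to a carbon that bears a methyl group and the dimethylamide group. C7 carries the carbonyl oxygen.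

What stands on the product side? There are two molecules, the allene `[CH2:1]=[C:5]=C(C)C(=O)N(C)C` and carbon dioxide `O=[C:7]=[O:9]`. The allene has C1 as its methylene end and C5 as its central carbon, and its other end is the carbon with the methyl and dimethylamide groups. Carbon dioxide has C7 between O9 and the carbonyl oxygen of the ring.

Which bonds are gone, and which are new? C1-C7 breaks, and O9-C5 breaks. No pair of atoms that stands apart in the reactant is joined on the product side. C1-C5 rises to a double bond, and C7-O9 rises to a double bond.

The geometries come from B3LYP-D3(BJ)/def2-SVP and stay the same at both levels; reaction energies are differences between the separate, relaxed molecules of the two sides; all energies are electronic energies in the gas phase.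

At M06-2X/def2-TZVP this step's reaction energy is -0.5 kcal/mol; at ωB97M-V/def2-TZVP it is 1.2 kcal/mol: the reaction energy shifts by +1.7 kcal/mol; so the reaction energy changes sign with the level.

Over 60 counted steps of this class, the shift has a median of +1.5 kcal/mol, eight of ten from +1.3 kcal/mol to +2.1 kcal/mol; among those counted, this step lies inside that span.

With a further step of this class in hand, its reaction energy at M06-2X/def2-TZVP plus 1.5 kcal/mol stands for the one at ωB97M-V/def2-TZVP, with a margin of 0.6 kcal/mol, that span's farthest reach from its median; the margin is on the shift between the two levels alone, not on how accurate either level is.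

On this step: -0.5 kcal/mol plus 1.5 kcal/mol gives 1.0 kcal/mol, where ωB97M-V/def2-TZVP gives 1.2 kcal/mol, 0.2 kcal/mol away, inside the margin.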